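`C/[N:6]=[C:7](\C)[N:8]=[C:2]=[CH:9]C`

Notes to self on this ring closure. The ring in which the bonds change has five atoms: N6, C7, N8, C2 and C9. In the open reactant `C/[N:6]=[C:7](\C)[N:8]=[C:2]=[CH:9]C` four of the five links are already there. N6 is double-bonded to C7, C7 is single-bonded to N8, N8 is double-bonded to C2, and C2 is double-bonded to C9. So the chain is an imine nitrogen at one end and the outer carbon of a cumulated unit at the other. N6 carries a methyl group, C7 carries a methyl group, and C9 carries a methyl group and one hydrogen.

The product is `C[N:6]1[CH:9](C)[C-:2]=[N+:8]=[C:7]1C`. The one link that was missing is C9-N6, and this new bond closes the five-membered ring. In the drawing, C9-C2 drops to a single bond, C7-N6 drops to a single bond, and C7-N8 rises to a double bond. C2 ends up drawn with a formal negative charge and N8 with a formal positive charge, both inside the ring. C9 goes from three neighbours to four, and N6 goes from two neighbours to three.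

Questions I want answered while walking the path. How long is C9-N6 at each stop, and what bond order does it have there? Where in the stretch of bond changes does the transition state lie? How high is the top? Does the path have one stage or several?

Conventions, so I do not mix things up when I reread this: energies are given in electronic energy at B3LYP-D3(BJ)/def2-SVP in the gas phase, unless something else is named, and a barrier is counted from the minimum at the reactant end of the path. Also, charges are IAO charges and bond orders are Wiberg bond orders in the IAO basis.

On the number of stages, the path runs in one stage. The bond to keep an eye on along the way is C9-N6. It is absent in the drawing of the reactant and present in the drawing of the product.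

Stop one, on the reactant side. What to look at is the gap between the two chain ends, C9 and N6, and the energy at that place. The calculation gives a point where, 27% into the stretch of the path in which the bonds change, the electronic energy at B3LYP-D3(BJ)/def2-SVP in the gas phase stands at 28.9 kcal/mol above the minimum at the reactant end of the path; C9-N6 is 2.25 Å long (bond order 0.15).

Next thing to look for is the top itself. According to the calculation, the transition state lies at 61% of the stretch of the path in which the bonds change, and judged by how far the bond changes have come, the transition state is central. For the new bond on its own, C9-N6 reaches half of its change at 62% of the stretch of the path in which the bonds change.

How high is that top? The path's own level gives a 34.0 kcal/mol barrier in electronic energy above the minimum at the reactant end of the path at B3LYP-D3(BJ)/def2-SVP in the gas phase. The single-point check on the same geometries gives a 33.5 kcal/mol barrier in electronic energy above the minimum at the reactant end of the path at ωB97M-V/def2-TZVP//B3LYP-D3(BJ)/def2-SVP in the gas phase.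

Stop two, on the product side of the top. Same two things to read: the distance between C9 and N6 with its bond order, and the energy there. The calculation gives a point where, 74% into the stretch of the path in which the bonds change, the electronic energy at B3LYP-D3(BJ)/def2-SVP in the gas phase stands at 32.6 kcal/mol above the minimum at the reactant end of the path; C9-N6 is 1.80 Å long (bond order 0.61).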